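The reactant `[H]/N=[CH:4]/[N+:5](=C)/[C:8](=[C-:6]\[H])[NH2:2]` carries its formal positive charge on N5 and its formal negative charge on C6. N5 holds three carbon substituents: a methylene group through a double bond, the formimidoyl carbon C4, and the vinylic carbon C8. C8 in turn bears the amino nitrogen N2 and is doubly bonded to the carbanionic C6, which keeps one hydrogen. C4 is bonded to N5, to one hydrogen and, through a double bond, to an imine nitrogen with its own hydrogen. The products are `C=[N:5][C:8]#[CH:6]` and `[H]/N=[CH:4]/[NH2:2]`. In the second of these, C4 is attached to N2, while the other product keeps N5, C8 and C6 in one chain with a terminal alkyne.

Reading the two sides against each other gives the list of changes. N2-C4 forms. N2-C8 breaks, and C4-N5 breaks. The link C8-C6, drawn double in the reactant, rises to a triple bond in the product. The four atoms N2, C4, N5 and C8 are joined in a cycle as soon as N2 touches C4, so the reacting atoms form a ring of four atoms at the transition state. In effect the amino group and the formimidoyl group leave the chain as one molecule.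

Three questions are open. Where on the path does the transition state lie? How high is it? Do the three bond changes of the ring run at one pace, or in some sequence?

Two conventions are needed for the numbers: bond orders are Wiberg bond orders in the IAO basis and charges are IAO charges; energies are given in electronic energy at B3LYP-D3(BJ)/def2-SVP in the gas phase, unless something else is named, and a barrier is counted from the minimum at the reactant end of the path.

The thing to look at on the way up is the contact between the amino nitrogen and C4, set against the two bonds that are to be given up. In the calculation, 24% into the stretch of the path in which the bonds change, the electronic energy at B3LYP-D3(BJ)/def2-SVP in the gas phase stands at 21.4 kcal/mol above the minimum at the reactant end of the path; N2-C4 is 1.90 Å long (bond order 0.36), N2-C8 is 1.46 Å long (0.93), C4-N5 is 1.56 Å long (0.81).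

The top of the path comes next, and the transition state lies at 35% of the stretch of the path in which the bonds change. The climb amounts to a 28.1 kcal/mol barrier in electronic energy above the minimum at the reactant end of the path at B3LYP-D3(BJ)/def2-SVP in the gas phase. A single-point energy on the same geometries yields a 25.2 kcal/mol barrier in electronic energy above the minimum at the reactant end of the path at ωB97M-V/def2-TZVP//B3LYP-D3(BJ)/def2-SVP in the gas phase.

Beyond the top, the bond to watch is the one that still ties the amino nitrogen to C8, beside the link from C4 to the iminium nitrogen. Here, 50% into the stretch of the path in which the bonds change, the electronic energy at B3LYP-D3(BJ)/def2-SVP in the gas phase stands at 20.0 kcal/mol above the minimum at the reactant end of the path; N2-C4 is 1.51 Å long (bond order 0.88), N2-C8 is 1.57 Å long (0.76), C4-N5 is 1.98 Å long (0.27).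

What remains is the sequence of the changes around N2. On this the computed path is explicit: along the path N2-C8 lags behind N2-C4.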